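`CS/[CH:2]=[CH:3]/[C:8](C)=[CH2:9].C[C:6]#[C:4]C#N>>CS[C@@H:2]1[CH:3]=[C:8](C)[CH2:9][C:4](C#N)=[C:6]1C`

`CC/[CH:2]=[CH:3]/[C:8](C)=[CH2:9].C[C:6]#[C:4]C#N>>CC[C@@H:2]1[CH:3]=[C:8](C)[CH2:9][C:4](C#N)=[C:6]1C`

Read from left to right, both reactions drawn here are of one class: each is a Diels-Alder reaction with an alkyne as the dienophile.

The methylthio member carries a methylthio group on C2 of the diene, and the ethyl member carries an ethyl group on that same atom, which gains a bond in the reaction. The rest of the two drawings is the same. Each diene is a chain of four carbons in the sequence C2, C3, C8, C9, with double bonds C3-C2 and C9-C8, a methyl group on C8 and a terminal methylene at C9. The partner in both members is one alkyne: its triple bond C4-C6 bears a cyano group on C4 and a methyl group on C6. Two new carbon-carbon bonds form, C9-C4 and C2-C6, and no bond breaks. C3-C2 and C9-C8 drop to single bonds, C8-C3 rises to a double bond, and C4-C6 drops to a double bond. Each product is a six-membered carbon ring, running C2, C3, C8, C9, C4, C6, with its two double bonds at C8-C3 and C4-C6. In it, C2 is a stereocentre bearing a hydrogen and the changed group, C9 is a ring methylene, and C4 keeps the cyano group.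

Both members' barriers are counted from the separated molecules; the geometries come from B3LYP-D3(BJ)/def2-SVP for both kinds of energy, the harmonic frequencies from the same level; at 1.0 kcal/mol or less a gap counts as too close to call; all barriers here come from one level, B3LYP-D3(BJ)/def2-SVP, in the gas phase; a free energy here means 298.15 K and an ideal gas at 1 atm for every molecule; two freely moving molecules have become one body at the saddle point, which trades translation and rotation for vibration, and the free energy counts this trade where the electronic energy does not.

In electronic energy one finds a barrier of 16.2 kcal/mol for the methylthio member and of 18.5 kcal/mol for the ethyl member: the two lie 2.3 kcal/mol apart, and the methylthio member has the lower barrier.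

In free energy, the methylthio member has a barrier of 28.7 kcal/mol and the ethyl member one of 30.8 kcal/mol; between the two lies a gap of 2.1 kcal/mol, the methylthio member being the lower.

The barriers move by +12.5 kcal/mol for the methylthio member and by +12.3 kcal/mol for the ethyl member between electronic energy and free energy; the gap between the two, counted as the ethyl member's barrier less the methylthio member's, changes from +2.3 kcal/mol to +2.1 kcal/mol, by 0.2 kcal/mol.

Over 97 counted pairs, made of 133 reactions of this class, the sizes of the moves have these medians: 12.4 kcal/mol for a barrier, 0.3 kcal/mol for a gap; for eight of ten gaps the move is 0.7 kcal/mol or less; among the 62 pairs with a called gap in electronic energy the order is the same in free energy for 57, the other way round for none and too close to call for 5; the count takes in this pair too.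

With a further pair of the class in view, the gap in electronic energy carries over to free energy as it is, within 0.7 kcal/mol in eight cases of ten; a single barrier is another matter: its median move, 12.4 kcal/mol, is at least twice the gap's, 0.3 kcal/mol; these numbers leave aside how near the harmonic treatment comes to the truth.

Here the gap moves by 0.2 kcal/mol, which is within the allowance of 0.7 kcal/mol; the order of the two holds, with the methylthio member the lower in electronic energy as in free energy.

How often such an estimate holds was counted on some computed cases of the class; for further cases it may hold less often.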